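Let us read this one off the drawing, and you keep your eye on four atoms. The reactant is `C=[C:2]1O[C:8](O)=[C:4](N)[N:1]1N`. It holds a five-membered ring: N1, C2, an oxygen, C8 and C4. What sits on these atoms? C2 carries a methylene group outside the ring, joined by a double bond, and is bonded to N1 on one side and to the ring oxygen on the other. C8 carries a hydroxyl group and is drawn with a double bond to C4. C4 carries an amino group, and N1 carries a second amino group.

Now look at the product, `C=[C:2]1O[C@@:8]1(O)/[C:4](N)=[N:1]/N`. The ring there has three members: C2, the oxygen and C8. The methylene group is still on C2 and the hydroxyl group still on C8. C4 now hangs outside the ring on C8, with its amino group, and is drawn with a double bond to N1, which keeps its own amino group.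

So which bonds must change? C8-C2 forms. N1-C2 breaks. C8-C4 drops to a single bond, and N1-C4 rises to a double bond. The reacting atoms N1, C2, C8 and C4 make a ring of four atoms at the transition state.

That leaves you with questions. How high is the top of the path? Where along the path does it lie? And where do the atoms of C8-C2 and N1-C2 stand at the two ends of the stretch in which the bonds change?

Two conventions, and then we walk. For the energies: energies are given in electronic energy at B3LYP-D3(BJ)/def2-SVP in the gas phase, unless something else is named, and a barrier is counted from the minimum at the reactant end of the path. For the bonds: bond orders are Wiberg bond orders in the IAO basis.

Start near the reactant end and look at the two contacts at C2, the one to N1 and the one to C8. 26% into the stretch of the path in which the bonds change, the electronic energy at B3LYP-D3(BJ)/def2-SVP in the gas phase stands at 46.8 kcal/mol above the minimum at the reactant end of the path; C8-C2 is 2.07 Å long (bond order 0.06), N1-C2 is 1.76 Å long (0.76).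

Where is the top? In the calculation, the transition state lies at 57% of the stretch of the path in which the bonds change. How does that place count in terms of the bonds? Here judged by how far the bond changes have come, the transition state is central. Is there any resting place on the way? The computed profile has its own word on that: the path runs in one stage.

How high is it, then? The saddle point stands for a barrier of 65.8 kcal/mol in electronic energy above the minimum at the reactant end of the path at B3LYP-D3(BJ)/def2-SVP in the gas phase. Energies taken on the same geometries with the second method yield a barrier of 66.2 kcal/mol in electronic energy above the minimum at the reactant end of the path at ωB97M-V/def2-TZVP//B3LYP-D3(BJ)/def2-SVP in the gas phase.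

Now go over the top toward the product end. Look again at C2: how long is its contact to C8 by then, what remains between it and N1, and where does the energy stand? 98% into the stretch of the path in which the bonds change, the electronic energy at B3LYP-D3(BJ)/def2-SVP in the gas phase stands at 38.5 kcal/mol above the minimum at the reactant end of the path; C8-C2 is 1.52 Å long (bond order 0.91), N1-C2 is 2.34 Å long (0.05).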